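`C[C:4]1(C)[CH2:2][C:7](=O)[N:9]1c1ccc([N+](=O)[O-])cc1`

Two bonds have to break in this step: C2-C7 and C4-N9. Between the atoms that stay joined, C2-C4 rises to a double bond and N9-C7 rises to a double bond. The reaction is `C[C:4]1(C)[CH2:2][C:7](=O)[N:9]1c1ccc([N+](=O)[O-])cc1>>C[C:4](C)=[CH2:2].O=[N+]([O-])c1ccc([N:9]=[C:7]=O)cc1`. As drawn, from left to right, this step is a [2+2] cycloreversion of a beta-lactam to an alkene and an isocyanate. The reactant carries a single four-membered ring. Around that ring, C4 bears two methyl groups, C2 is a methylene carbon, C7 is the carbonyl carbon and N9 is the nitrogen, on which a para-nitrophenyl group stands. C2 is bonded to C4 and C7, and N9 to C7 and C4. On the product side, C2 and C4 make up the alkene `[CH2:2]=[C:4](C)C`, a carbon with two methyl groups doubly bonded to a methylene end. N9 and C7 make up the isocyanate `O=[C:7]=[N:9]c1ccc([N+](=O)[O-])cc1`, in which C7 keeps its oxygen and N9 keeps the para-nitrophenyl group. The ring thus splits into two pairs of atoms, C2 with C4 and N9 with C7, and each pair leaves as one molecule. The drawing leaves open the height of the path and the sequence in which C2-C7 and C4-N9 give way.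

For what comes next, energies are given in electronic energy at B3LYP-D3(BJ)/def2-SVP in the gas phase and a barrier is counted from the minimum at the reactant end of the path, unless something else is named. The bond orders are of Wiberg's kind, in the IAO basis and the charges are IAO charges. The atoms to watch along the path are the two pairs that have to separate, C2 from C7 and C4 from N9. At 2% of the stretch of the path in which the bonds change, the electronic energy at B3LYP-D3(BJ)/def2-SVP in the gas phase is 20.4 kcal/mol above the minimum at the reactant end of the path, with C2-C7 at 1.51 Å (bond order 0.95), C4-N9 at 1.72 Å (0.82).

Where does the transition state lie? The transition state lies at 68% of the stretch of the path in which the bonds change. The climb to this saddle point comes to a 46.5 kcal/mol barrier at B3LYP-D3(BJ)/def2-SVP in the gas phase, in electronic energy, above the minimum at the reactant end of the path. Beside it stands a 49.6 kcal/mol barrier at ωB97M-V/def2-TZVP//B3LYP-D3(BJ)/def2-SVP in the gas phase, in electronic energy, above the minimum at the reactant end of the path. Which of the two breaking bonds has come further at this saddle point? At the transition state, C4-N9 is further along than C2-C7. Judged by how far the bond changes have come at the transition state, 68% on average (under 40% early, over 60% late), the transition state is late; the per cent of the stretch says where it lies on the way, which is another measure.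

Do C2-C7 and C4-N9 change together or one after the other? Along the path C4-N9 changes before C2-C7. At what point of the stretch does each of the two bonds reach the middle of its change? C4-N9 reaches half of its change at 41% of the stretch of the path in which the bonds change, and C2-C7 reaches half of its change at 70% of that stretch. Along the path the bonds change in one stage.

Past the saddle point, the atoms to look at are again C2, C7, C4 and N9. At 99% of the stretch of the path in which the bonds change, the electronic energy at B3LYP-D3(BJ)/def2-SVP in the gas phase is 35.0 kcal/mol above the minimum at the reactant end of the path, with C2-C7 at 2.36 Å (bond order 0.10), C4-N9 at 2.66 Å (0.00). From the point at 99% of that stretch the energy has 17.1 kcal/mol yet to fall to the minimum at the product end of the path. The calculation finds a reaction energy of 17.9 kcal/mol at B3LYP-D3(BJ)/def2-SVP in the gas phase, in electronic energy, between the minima at the two ends of the path.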